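Question: of the four paths by which `C=[N+](C)[N-]C(=O)C(F)(F)F` and `C/C=C\[N+](=O)[O-]` can join, which has the lowest barrier, and what sets their transition states apart?

All four paths start from the same two molecules and make the same kind of ring. The dipole, with its reacting atoms labelled, is `C[N+:6](=[CH2:7])[N-:2]C(=O)C(F)(F)F`: N6 is the middle atom and carries a methyl group and the formal positive charge, C7 is the methylene end, and N2 carries the trifluoroacetyl group and the formal negative charge. The alkene is `C/[CH:8]=[CH:9]\[N+](=O)[O-]`: C8 bears the methyl group and C9 bears the nitro group. On every path, two new bonds form, one at C7 and one at N2, and each product is drawn with a five-membered ring. C7-N6 drops to a single bond, and the carbon-carbon double bond of the alkene drops to a single bond.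

The fork lies in how the ends pair up. In the first pairing, C7-C8 and N2-C9 are the new bonds, and the nitro-bearing carbon ends up at nitrogen: `C[N+:6](=[CH2:7])[N-:2]C(=O)C(F)(F)F.C/[CH:8]=[CH:9]\[N+](=O)[O-]>>C[N:6]1[CH2:7][C@@H:8](C)[C@@H:9]([N+](=O)[O-])[N:2]1C(=O)C(F)(F)F`. In the second pairing, C7-C9 and N2-C8 are the new bonds, and the nitro-bearing carbon ends up at carbon: `C[N+:6](=[CH2:7])[N-:2]C(=O)C(F)(F)F.C/[CH:8]=[CH:9]\[N+](=O)[O-]>>C[N:6]1[CH2:7][C@H:9]([N+](=O)[O-])[C@H:8](C)[N:2]1C(=O)C(F)(F)F`. Each pairing has an exo and an endo path, named with the nitro group as the reference group. Three questions are open. How far has each new bond come at each transition state? How high is each barrier? Does the pairing or the exo and endo label separate the paths?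

Bond changes come first, and the charges are IAO charges and the bond orders are of Wiberg's kind, in the IAO basis, at B3LYP-D3(BJ)/def2-SVP. On the first path in view, C7-C8 has made 43% of its change in bond order at the transition state of the exo nitro-bearing carbon at nitrogen path, and N2-C9 has made 24% of its change in bond order. Next is the second pairing with the same exo label: C7-C9 has made 35% of its change in bond order at the transition state of the exo nitro-bearing carbon at carbon path, and N2-C8 has made 33% of its change in bond order. Turning to the endo label, C7-C8 has made 51% of its change in bond order at the transition state of the endo nitro-bearing carbon at nitrogen path, and N2-C9 has made 21% of its change in bond order. The remaining path has its own values: C7-C9 has made 32% of its change in bond order at the transition state of the endo nitro-bearing carbon at carbon path, and N2-C8 has made 35% of its change in bond order.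

Now the barriers, all from one common zero: unless something else is named, barriers are counted from the separated molecules and given in electronic energy, in the gas phase, at ωB97M-V/def2-TZVP//B3LYP-D3(BJ)/def2-SVP. In rising order of the barrier in electronic energy above the separated molecules at ωB97M-V/def2-TZVP//B3LYP-D3(BJ)/def2-SVP in the gas phase: the exo nitro-bearing carbon at carbon path, 7.8 kcal/mol, and the endo nitro-bearing carbon at carbon path, 7.9 kcal/mol, about the same; the endo nitro-bearing carbon at nitrogen path, 12.1 kcal/mol; the exo nitro-bearing carbon at nitrogen path, 13.2 kcal/mol. Between the two paths with the nitro-bearing carbon at carbon, the barrier in electronic energy above the separated molecules at ωB97M-V/def2-TZVP//B3LYP-D3(BJ)/def2-SVP in the gas phase of the exo nitro-bearing carbon at carbon path and that of the endo nitro-bearing carbon at carbon path lie 0.1 kcal/mol apart, which counts as about the same. The exo nitro-bearing carbon at carbon path and the endo nitro-bearing carbon at carbon path lie too close to name a winner. Beside the exo nitro-bearing carbon at nitrogen path, the barrier in electronic energy above the separated molecules at ωB97M-V/def2-TZVP//B3LYP-D3(BJ)/def2-SVP in the gas phase of the exo nitro-bearing carbon at carbon path lies 5.4 kcal/mol below that of the exo nitro-bearing carbon at nitrogen path. Beside the endo nitro-bearing carbon at nitrogen path, the barrier in electronic energy above the separated molecules at ωB97M-V/def2-TZVP//B3LYP-D3(BJ)/def2-SVP in the gas phase of the exo nitro-bearing carbon at carbon path lies 4.3 kcal/mol below that of the endo nitro-bearing carbon at nitrogen path. Over the whole series, the calculation has a range of 5.4 kcal/mol between the lowest and the highest value of the barrier in electronic energy above the separated molecules at ωB97M-V/def2-TZVP//B3LYP-D3(BJ)/def2-SVP in the gas phase in the series.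

What sets the transition states apart? Take the balance between the new bonds in each pairing. At the transition state of the exo nitro-bearing carbon at nitrogen path, N2-C9 is less advanced than C7-C8. In the endo case of that pairing, C7-C8 is further along than N2-C9 at the transition state of the endo nitro-bearing carbon at nitrogen path. In the second pairing, at the transition state of the exo nitro-bearing carbon at carbon path, C7-C9 and N2-C8 are about equally far along. The endo case reads in like manner: N2-C8 and C7-C9 are about equally far along at the transition state of the endo nitro-bearing carbon at carbon path. And where on the way do these saddle points stand? Here the transition state is early in all four paths.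

Which charge does the alkene carbon meeting N2 carry? In the first pairing, that carbon is C9, with a charge of -0.07 e on C9 at the transition state of the exo nitro-bearing carbon at nitrogen path and a charge of -0.11 e on C9 at the transition state of the endo nitro-bearing carbon at nitrogen path. In the second pairing, that carbon is C8, with a charge of -0.02 e on C8 at the transition state of the exo nitro-bearing carbon at carbon path and a charge of -0.03 e on C8 at the transition state of the endo nitro-bearing carbon at carbon path.

What do the products come to, measured from the starting molecules? In rising order of the reaction energy in electronic energy between the separate, relaxed molecules of the two sides at ωB97M-V/def2-TZVP//B3LYP-D3(BJ)/def2-SVP in the gas phase: the endo nitro-bearing carbon at carbon path, -47.3 kcal/mol, and the exo nitro-bearing carbon at carbon path, -47.3 kcal/mol, and the endo nitro-bearing carbon at nitrogen path, -46.9 kcal/mol, and the exo nitro-bearing carbon at nitrogen path, -46.9 kcal/mol, about the same.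

The four barriers can also be read from the geometry's own calculation. One path shows a barrier of 5.4 kcal/mol in electronic energy above the separated molecules at B3LYP-D3(BJ)/def2-SVP in the gas phase on the exo nitro-bearing carbon at nitrogen path. Another shows a barrier of 1.0 kcal/mol in electronic energy above the separated molecules at B3LYP-D3(BJ)/def2-SVP in the gas phase on the exo nitro-bearing carbon at carbon path. The third has a barrier of 4.7 kcal/mol in electronic energy above the separated molecules at B3LYP-D3(BJ)/def2-SVP in the gas phase on the endo nitro-bearing carbon at nitrogen path. The fourth has a barrier of 0.9 kcal/mol in electronic energy above the separated molecules at B3LYP-D3(BJ)/def2-SVP in the gas phase on the endo nitro-bearing carbon at carbon path.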